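We begin with the ring of five atoms in which the bonds change, and we write the whole step on the board: `C[C:4]#[N+:1][O-:8].FC(F)(F)Oc1ccc([C:9]#[N:3])cc1>>C[c:4]1[n:1][o:8][c:9](-c2ccc(OC(F)(F)F)cc2)[n:3]1`. Let us walk around that ring. In `C[C:4]#[N+:1][O-:8]`, C4 carries the methyl group and is triply bonded to N1, and N1, with its formal positive charge, is bonded to O8, with its formal negative charge. In `[N:3]#[C:9]c1ccc(OC(F)(F)F)cc1`, C9 is triply bonded to N3 and carries the benzene ring with its trifluoromethoxy group. The step drawn here, read from left to right, is a 1,3-dipolar cycloaddition of a nitrile oxide to a nitrile. Two bonds form, C4-N3 on one side of the ring and O8-C9 on the other. The product is `C[c:4]1[n:1][o:8][c:9](-c2ccc(OC(F)(F)F)cc2)[n:3]1`, with the methyl group on C4 and the substituted benzene ring on C9.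

Now we put our questions on the board. How high is the barrier of this step? From where do we count it? What becomes of that number when we keep the geometries and change the level, and what becomes of it when we surround the molecules with a continuum?

We fix our convention here: what follows is electronic energy at ωB97M-V/def2-TZVP on geometries from B3LYP-D3(BJ)/def2-SVP in the gas phase wherever nothing else is named, with each barrier counted from the separated molecules. For the saddle point of this step, the calculation gives a barrier in electronic energy above the separated molecules at ωB97M-V/def2-TZVP//B3LYP-D3(BJ)/def2-SVP in the gas phase that comes to 12.5 kcal/mol.

Let us look at the starting point of that count. The two partners also form a complex at the reactant end of the path, and that minimum is a starting point of its own. Counting from it, we write down a barrier in electronic energy above the complex of the two partners at ωB97M-V/def2-TZVP//B3LYP-D3(BJ)/def2-SVP in the gas phase that comes to 20.0 kcal/mol. How far apart do the two starting points lie at the level of the geometries? Counted from the complex of the two partners the barrier in electronic energy at B3LYP-D3(BJ)/def2-SVP in the gas phase is 9.6 kcal/mol higher than counted from the separated molecules. Keep basis-set superposition in mind: with a double-zeta basis, partners that sit close use each other's basis functions, so the complex and the saddle point both come out a few kcal/mol too low relative to the separated molecules.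

We return to the separated molecules and turn to the level of theory. The structures stay as they are, and only the method of reading their energies changes: on the geometries optimised at B3LYP-D3(BJ)/def2-SVP, the saddle point's and those of the minima on both sides, the barrier in electronic energy above the separated molecules in the gas phase comes to 9.5 kcal/mol at B3LYP-D3(BJ)/def2-SVP, 14.0 kcal/mol at M06-2X/6-311+G(d,p), 14.1 kcal/mol at ωB97X-D/6-311+G(d,p), 13.0 kcal/mol at ωB97X-D/def2-SVP and 12.5 kcal/mol at ωB97M-V/def2-TZVP. We now take the comparisons with the geometry's own level one at a time. Set against B3LYP-D3(BJ)/def2-SVP, M06-2X/6-311+G(d,p)//B3LYP-D3(BJ)/def2-SVP raises the barrier, counted from the separated molecules, by 4.5 kcal/mol, both in electronic energy in the gas phase. The next line on the board runs like this: set against B3LYP-D3(BJ)/def2-SVP, ωB97X-D/6-311+G(d,p)//B3LYP-D3(BJ)/def2-SVP raises the barrier, counted from the separated molecules, by 4.6 kcal/mol, both in electronic energy in the gas phase. The third line completes the set: set against B3LYP-D3(BJ)/def2-SVP, ωB97X-D/def2-SVP//B3LYP-D3(BJ)/def2-SVP raises the barrier, counted from the separated molecules, by 3.5 kcal/mol, both in electronic energy in the gas phase.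

Last comes the continuum, with two solvents and two models for each. We start with the first solvent: going from the gas phase to a conductor-like polarizable continuum model of toluene at B3LYP-D3(BJ)/def2-SVP, in electronic energy, raises the barrier, counted from the separated molecules, by 2.5 kcal/mol. With its second model, going from the gas phase to the SMD (solvation model based on density) continuum model of toluene at B3LYP-D3(BJ)/def2-SVP, in electronic energy, raises the barrier, counted from the separated molecules, by 2.6 kcal/mol. We move on to the other solvent: going from the gas phase to a conductor-like polarizable continuum model of acetonitrile at B3LYP-D3(BJ)/def2-SVP, in electronic energy, raises the barrier, counted from the separated molecules, by 4.8 kcal/mol. With its second model, going from the gas phase to the SMD (solvation model based on density) continuum model of acetonitrile at B3LYP-D3(BJ)/def2-SVP, in electronic energy, raises the barrier, counted from the separated molecules, by 4.4 kcal/mol.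

Where does the step lead? The path ends with a -48.5 kcal/mol reaction energy in electronic energy between the minima at the two ends of the path at B3LYP-D3(BJ)/def2-SVP in the gas phase. The step carries a -54.3 kcal/mol reaction energy in electronic energy between the minima at the two ends of the path at ωB97M-V/def2-TZVP//B3LYP-D3(BJ)/def2-SVP in the gas phase.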